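`CC[C:7](C(=O)OC)=[N+:8]=[N-:3].N#C[C:9](C#N)=[CH2:5]>>CC[C@:7]1(C(=O)OC)[N:8]=[N:3][CH2:5][C:9]1(C#N)C#N`

`COC(=O)[C:7](S(C)(=O)=O)=[N+:8]=[N-:3].N#C[C:9](C#N)=[CH2:5]>>COC(=O)[C@@:7]1(S(C)(=O)=O)[N:8]=[N:3][CH2:5][C:9]1(C#N)C#N`

One class holds both reactions shown: taken from left to right as drawn, either one is a 1,3-dipolar cycloaddition of a diazo compound to an alkene.

Start with what both share. The alkene is the same molecule in the ethyl member and the methylsulfonyl member: a methylene carbon C5 double-bonded to C9, and C9 bears two cyano groups. The diazo partner has the same core in both as well: C7 double-bonded to N8, N8 double-bonded to N3, a formal plus charge on N8, a formal minus charge on N3, and a methyl ester group on C7. Each left-hand side is these two separate molecules; each right-hand side is one molecule, a five-membered ring running C7, N8, N3, C5, C9 and back to C7. The new bonds, the same for both members, are C7-C9 and N3-C5. C7-N8 drops to a single bond, C9-C5 drops to a single bond, and the formal charges on N8 and N3 are gone.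

Now the one change. The ethyl member has an ethyl group on C7 where the methylsulfonyl member has a methylsulfonyl group, bonded through its sulfur. On the left-hand side that group sits on the diazo carbon, an atom whose bonds change. On the right-hand side it sits on the same atom, C7, now a ring carbon bonded to N8 and C9.

The four reaction energies are electronic energies, computed for the gas phase; which member has the lower, that is the more negative, reaction energy is said only for differences above 1.0 kcal/mol; the structures of reactants and products were optimised once, at B3LYP-D3(BJ)/def2-SVP, and both levels use them; a reaction energy is, for both members, the difference between the separate, relaxed molecules of the two sides, left-hand side subtracted from right-hand side.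

At M06-2X/def2-TZVP the ethyl member shows a reaction energy of -22.4 kcal/mol, the methylsulfonyl member one of -15.5 kcal/mol, so that the ethyl member lies 6.9 kcal/mol lower.

At ωB97M-V/def2-TZVP, -27.1 kcal/mol is computed as the reaction energy of the ethyl member, -20.3 kcal/mol as that of the methylsulfonyl member; the ethyl member's reaction energy is the lower of the two, by 6.8 kcal/mol.

The methylsulfonyl member's reaction energy less the ethyl member's equals the energy of an exchange on paper, in which the methylsulfonyl member's reaction runs forwards and the ethyl member's backwards.

The step from M06-2X/def2-TZVP to ωB97M-V/def2-TZVP changes the reaction energy of the ethyl member by -4.7 kcal/mol and that of the methylsulfonyl member by -4.8 kcal/mol; that takes the difference from +6.9 kcal/mol to +6.8 kcal/mol: a change of 0.1 kcal/mol.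

For this class the count runs over 134 pairs, which draw on 154 reactions: this change of level shifts a reaction energy by 3.7 kcal/mol and the difference within a pair by 0.2 kcal/mol, median sizes; in eight pairs out of ten the difference changes by at most 0.4 kcal/mol; for the 87 pairs that can be ranked at M06-2X/def2-TZVP, the ranking at ωB97M-V/def2-TZVP is the same in 82, reversed in none and too close to call in 5; the pairs counted for the class include this pair.

Given a further pair from this class, the difference at M06-2X/def2-TZVP is kept as the estimate at ωB97M-V/def2-TZVP, with 0.4 kcal/mol either way covering eight cases out of ten; of the 87 ranked pairs the ranking survives in 82; a difference changes by 0.2 kcal/mol in the median, a reaction energy on its own shifts by 3.7 kcal/mol: at least twice as much; the accuracy of either level is not what these counts test.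

This pair: a change of 0.1 kcal/mol in the difference, within the 0.4 kcal/mol that covers eight pairs in ten; the ranking is the same both times: the ethyl member lies lower at M06-2X/def2-TZVP and at ωB97M-V/def2-TZVP.

How often such an estimate holds was counted on some computed cases of the class; for further cases it may hold less often.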